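`C[C:5]#[N+:8][O-:4].COC(=O)[C:3](CO)=[CH2:9]`

Student: If a paper quotes one barrier for this cycloaddition, how does that number depend on the level at which it was evaluated?

Tutor: Look at the ring of atoms in which the bonds change. At the saddle point the reacting atoms form a ring of five: C5, N8 and O4 from `C[C:5]#[N+:8][O-:4]`, and C3 and C9 from `COC(=O)[C:3](CO)=[CH2:9]`. C5 carries a methyl group. C3 carries the ester group and the hydroxymethyl group, and C9 is the methylene end of the alkene. Two bonds form: C5-C3 is a new bond between the two carbon atoms, and O4-C9 is a new bond from the oxide oxygen to the methylene carbon. In the drawn structures C5-N8 drops to a double bond and C3-C9 drops to a single bond. The product is `COC(=O)[C@:3]1(CO)[C:5](C)=[N:8][O:4][CH2:9]1`, in which C3 has become a carbon with four different neighbours. At the saddle point the ester carbonyl group is s-trans to the reacting C3-C9 double bond.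

The saddle point and the minima on both sides were optimised at B3LYP-D3(BJ)/def2-SVP; every other level enters as a single point on those geometries. Two questions are open. What does each change of level do to the barrier? And how high is the barrier at each level?

An energy needs its convention before it means anything: what follows is electronic energy at B3LYP-D3(BJ)/def2-SVP in the gas phase wherever nothing else is named, with each barrier counted from the separated molecules.

Take the shifts by the names of the levels, beginning with the one that keeps the same family of functional. In the calculation, going from B3LYP-D3(BJ)/def2-SVP to B3LYP/6-31G(d)//B3LYP-D3(BJ)/def2-SVP, in electronic energy in the gas phase, raises the barrier, counted from the separated molecules, by 7.8 kcal/mol (this shift includes the effect of dropping the dispersion correction). Next comes the other functional with the basis set of the geometry: going from B3LYP-D3(BJ)/def2-SVP to ωB97X-D/def2-SVP//B3LYP-D3(BJ)/def2-SVP, in electronic energy in the gas phase, raises the barrier, counted from the separated molecules, by 4.0 kcal/mol. With the remaining basis set, going from B3LYP-D3(BJ)/def2-SVP to ωB97X-D/6-311+G(d,p)//B3LYP-D3(BJ)/def2-SVP, in electronic energy in the gas phase, raises the barrier, counted from the separated molecules, by 7.0 kcal/mol.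

Now the barriers themselves, in the same order. The geometry's own level yields a 3.8 kcal/mol barrier in electronic energy above the separated molecules at B3LYP-D3(BJ)/def2-SVP in the gas phase. The single points then give an 11.5 kcal/mol barrier in electronic energy above the separated molecules at B3LYP/6-31G(d)//B3LYP-D3(BJ)/def2-SVP in the gas phase. For the next level the computed value is a 7.7 kcal/mol barrier in electronic energy above the separated molecules at ωB97X-D/def2-SVP//B3LYP-D3(BJ)/def2-SVP in the gas phase. The series closes with a 10.7 kcal/mol barrier in electronic energy above the separated molecules at ωB97X-D/6-311+G(d,p)//B3LYP-D3(BJ)/def2-SVP in the gas phase.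

The reaction energies have their own paragraph. The cycloaddition has a -41.8 kcal/mol reaction energy in electronic energy between the separate, relaxed molecules of the two sides at B3LYP-D3(BJ)/def2-SVP in the gas phase. The second level returns a -36.7 kcal/mol reaction energy in electronic energy between the separate, relaxed molecules of the two sides at B3LYP/6-31G(d)//B3LYP-D3(BJ)/def2-SVP in the gas phase. Then comes a -47.9 kcal/mol reaction energy in electronic energy between the separate, relaxed molecules of the two sides at ωB97X-D/def2-SVP//B3LYP-D3(BJ)/def2-SVP in the gas phase. Finally there is a -43.9 kcal/mol reaction energy in electronic energy between the separate, relaxed molecules of the two sides at ωB97X-D/6-311+G(d,p)//B3LYP-D3(BJ)/def2-SVP in the gas phase.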